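Start with what sits on the reacting atoms in `COC[C:8](=[CH2:6])[CH2:1][N+:7](C)(C)[O-:4]>>COC[C:8]([CH2:6][O:4][N:7](C)C)=[CH2:1]`. Look at N7 in the reactant: what does it carry? Two methyl groups, the oxygen O4 and the methylene carbon C1, and the drawing gives N7 a formal positive charge and O4 a formal negative one. The step drawn here, read from left to right, is a [2,3]-Meisenheimer rearrangement of an allylic amine oxide.

Now take the next atoms along. What does C1 hold besides N7? Two hydrogens and a bond to C8. And C8? It carries C1, a double bond to the terminal methylene carbon C6, and a methoxymethyl group. The ether oxygen of that group stands one carbon away from C8, and none of its bonds changes. C6 bears two hydrogens and has no substituent of its own. Neither molecule contains a ring as drawn.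

You can now trace one chain of five atoms through the reactant: O4, N7, C1, C8, C6. Which atoms are its two ends? O4, with its formal negative charge, and the methylene carbon C6.

Which bonds change along this chain? C6-O4 forms, joining the two ends. C1-N7 breaks. C8-C1 rises to a double bond, and C6-C8 drops to a single bond. The bond between O4 and N7 stays, and N7 keeps both methyl groups.

What is new in the product `[CH2:1]=[C:8](COC)[CH2:6][O:4][N:7](C)C`? O4 now bears C6 and N7, neither atom carries a formal charge, and the terminal methylene of the double bond is C1, with the methoxymethyl group still on C8.

B3LYP-D3(BJ)/def2-SVP, gas phase, for energies, geometries and harmonic frequencies alike; in this class one molecule passes through the saddle point, and both barriers count from the reactant at its lowest located minimum. Zero-point energy is what a molecule's vibrations keep at absolute zero; a barrier takes in its change from starting point to saddle point. A correction of -1.7 kcal/mol leads from 14.7 kcal/mol in electronic energy to 13.0 kcal/mol with zero-point energy. 33 reactions counted for the class: a median correction of -1.5 kcal/mol, four in five between -1.7 kcal/mol and -0.9 kcal/mol. Taking 1.5 kcal/mol off the electronic barrier of each of these reactions gave the one with zero-point energy to within 0.6 kcal/mol in at least four cases in five: the margin to keep. Here: 14.7 kcal/mol less 1.5 kcal/mol leaves 13.2 kcal/mol, against 13.0 kcal/mol computed: 0.2 kcal/mol apart, inside the margin. With the geometries unchanged, a better level, ωB97M-V/def2-TZVP, gives this step an electronic barrier of 25.3 kcal/mol.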